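Take the bonds to be made and broken by their labels in `C[CH:7](O)[CH:4](C)[NH2:3].[H]/[N:8]=[CH:1]/C>>[H]/[N:3]=[CH:4]\C.C[CH:1]([NH2:8])[CH:7](C)O`: C7-C1 and N8-H3 are to be made, C7-C4 and H3-N3 are to be broken. Steps of two public data sets, computed anew, with the same pattern of forming, breaking and order-changing bonds between the same elements make up its class. The molecule on the left is an amino alcohol, `CC(N)C(C)O`, a chain of four carbons whose two middle carbons carry the labels. C7 bears a hydroxyl group, a methyl group and one hydrogen. C4 bears a methyl group, one hydrogen and the amino nitrogen N3, and H3 is one of the two hydrogens on N3. Its partner is a small imine, `[H]/[N:8]=[CH:1]/C`: C1 bears a methyl group and one hydrogen, and N8 bears one hydrogen. Neither molecule has a ring or a formal charge. The chain of the amino alcohol is cut between its two middle carbons. C7 goes over to C1 with its hydroxyl group, its methyl group and its hydrogen, and H3 passes from N3 to N8. C4-N3 rises to a double bond and C1-N8 drops to a single bond. At the saddle point the reacting atoms form a ring of six atoms: C7, C1, N8, H3, N3 and C4. What comes out is a new imine, `[H]/[N:3]=[CH:4]\C`, with C4 bearing its methyl group and hydrogen and N3 bearing one hydrogen, and a new amino alcohol, `CC(N)C(C)O`, with C1 now bearing C7 and an amino group on N8. Without its labels, that amino alcohol is the very structure of the starting one, and the new imine is drawn with the other arrangement about its double bond. The geometries come from B3LYP-D3(BJ)/def2-SVP; the barriers, electronic energies in the gas phase, count from the separated molecules. -8.0 kcal/mol: by so much this step's barrier moves from B3LYP/def2-SVP, 74.9 kcal/mol, to B3LYP-D3(BJ)/def2-SVP, 66.9 kcal/mol. Eight of ten of the 88 steps of its class computed alike show a move between -8.4 kcal/mol and -5.7 kcal/mol, with a median of -7.2 kcal/mol: this step lies inside that span. What to allow for on a next step of this class computed alike: 1.5 kcal/mol around the barrier at B3LYP/def2-SVP with the class's median added, as in eight of ten or more of these steps. For this step the sum is 67.7 kcal/mol and the barrier at B3LYP-D3(BJ)/def2-SVP 66.9 kcal/mol: 0.8 kcal/mol apart, within the allowance; without the median added the miss is 8.0 kcal/mol; this step is one of the 88 steps counted.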